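`COC(=O)[C@:5]1([N+:9](=[O:8])[O-:1])CCCCC[CH2:3]1`

What exactly changes, atom by atom, when this ring compound gives up nitrous acid?

Start with the groups on the reacting atoms: C5 bears a nitro group and a methyl ester, and its ring neighbour C3 bears two hydrogens, one of them named H3, in `COC(=O)[C@:5]1([N+:9](=[O:8])[O-:1])CCCCC[CH2:3]1>>COC(=O)[C:5]1=[CH:3]CCCCC1.[N:9](=[O:8])[OH:1]`. The step drawn here, read from left to right, is a five-centre loss of nitrous acid from a nitroalkane.

The left side holds one molecule, `COC(=O)[C:5]1([N+:9](=[O:8])[O-:1])CCCCC[CH2:3]1`, built on a saturated ring of seven carbons. C5 carries no hydrogen, and its remaining bond runs to a ring methylene. In the nitro group, N9 has a formal positive charge, with O8 drawn double to it and O1 drawn single with a formal negative charge. Read along the drawn bonds, H3, C3, C5, N9 and O1 form an open chain of five atoms, and its two ends are the pair that join.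

The right side holds two molecules: the unsaturated ring ester `COC(=O)[C:5]1=[CH:3]CCCCC1` and nitrous acid `[O:8]=[N:9][OH:1]`. Two bonds are gone, H3-C3 and C5-N9, and one is new, H3-O1. H3 passes from C3 to O1, which ends up neutral, as does N9. C3-C5 rises to a double bond, with the ester on C5 and one hydrogen on C3.

Both levels are run on one set of geometries, from B3LYP-D3(BJ)/def2-SVP; all energies are electronic energies in the gas phase; by reaction energy is meant the difference between the separate, relaxed molecules of the two sides. This step's reaction energy is 19.4 kcal/mol at B3LYP-D3(BJ)/def2-SVP and 14.9 kcal/mol at ωB97M-V/def2-TZVP: the reaction energy shifts by -4.5 kcal/mol. Over 66 counted steps of this class, shifts run from -6.1 kcal/mol to -4.2 kcal/mol in eight cases of ten, with a median of -5.2 kcal/mol; this step, one of those counted, lies inside that span. As to a further step of the class, the reaction energy at ωB97M-V/def2-TZVP is estimated as the one at B3LYP-D3(BJ)/def2-SVP less 5.2 kcal/mol, with a margin of 1.0 kcal/mol, that span's farthest reach from its median; such a margin covers the move from one level to the other and says nothing of the error left at the second. Worked on this step, 19.4 kcal/mol less 5.2 kcal/mol makes 14.2 kcal/mol, where ωB97M-V/def2-TZVP gives 14.9 kcal/mol; the two values lie 0.7 kcal/mol apart, inside the margin.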